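`CC(C)(C)[C@H:4]([CH:8]=[CH2:5])[N+:2](C)(C)[O-:1]>>CC(C)(C)/[CH:4]=[CH:8]/[CH2:5][O:1][N:2](C)C`

`CC(C)[C@H:4]([CH:8]=[CH2:5])[N+:2](C)(C)[O-:1]>>CC(C)/[CH:4]=[CH:8]/[CH2:5][O:1][N:2](C)C`

Each of the two reactions drawn here, read from left to right, is a [2,3]-Meisenheimer rearrangement of an allylic amine oxide.

Same in both: a three-carbon allyl chain, C5, C8 and C4, with C4 bonded to N2. N2 carries two methyl groups and O1, with a positive formal charge on N2 and a negative one on O1, so each reactant is a neutral molecule holding both charges. C5 is the terminal methylene, C8 the inner vinyl carbon, and C4 the drawn stereocentre, which also bears a hydrogen. In each reaction C5-O1 forms and C4-N2 breaks. C8-C4 rises to a double bond and C5-C8 drops to a single bond. The nitrogen-oxygen bond is drawn on both sides, so O1 ends up between N2 and C5.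

The one changed group sits directly on C4, a reacting atom. The tert-butyl member has three methyl groups on the carbon attached there; the isopropyl member has two methyl groups and a hydrogen on that carbon. Each product is neutral with no formal charges: a dimethylamino group on O1, O1 on C5, and a trans double bond between C8 and C4, with the member's own group still on C4.

The numbers compared are barriers at B3LYP-D3(BJ)/def2-SVP in the gas phase; at 1.0 kcal/mol or less a gap counts as too close to call; no structure is optimised anew for the other kind of energy: geometries and harmonic frequencies are those of B3LYP-D3(BJ)/def2-SVP; the zero of both barriers is the reactant at its lowest located minimum; to get the zero-point-corrected energy, the harmonic vibrations' zero-point energy is added to the electronic energy.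

The tert-butyl member comes to a barrier of 9.6 kcal/mol in electronic energy, the isopropyl member to one of 10.8 kcal/mol; the gap is 1.2 kcal/mol, and the lower barrier is the tert-butyl member's.

In the zero-point-corrected energy, the tert-butyl member has a barrier of 8.3 kcal/mol and the isopropyl member one of 9.5 kcal/mol, a gap of 1.2 kcal/mol with the tert-butyl member as the lower.

The barriers move by -1.3 kcal/mol for the tert-butyl member and by -1.3 kcal/mol for the isopropyl member between electronic energy and the zero-point-corrected energy: taken as the isopropyl member's barrier less the tert-butyl member's, the gap is +1.2 kcal/mol before the change and after, the same to the tenth.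

For the 128 pairs counted in this class, which 81 reactions make up, the median size of a barrier's move is 1.6 kcal/mol, that of a gap's move 0.1 kcal/mol; 0.3 kcal/mol or less is the move of eight gaps in ten; taken over the 64 pairs whose gap is called in electronic energy: the same order in the zero-point-corrected energy in 62, the other order in none, too close to call in 2; the class's count takes in this pair too.

When a further pair of the class is taken up, the estimate of the gap in the zero-point-corrected energy is the gap in electronic energy, to within 0.3 kcal/mol in eight cases of ten; a barrier by itself moves by 1.6 kcal/mol in the median, at least twice as far as a gap (0.1 kcal/mol); none of these numbers says how accurate the harmonic treatment is.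

With 0.0 kcal/mol, the move of this pair's gap lies within the allowance of 0.3 kcal/mol; and the order stands: the lower barrier is the tert-butyl member's in electronic energy and in the zero-point-corrected energy.

How often such an estimate holds was counted on some computed cases of the class; for further cases it may hold less often.

On the same geometries the more reliable ωB97M-V/def2-TZVP gives electronic barriers of 16.0 kcal/mol for the tert-butyl member and 20.1 kcal/mol for the isopropyl member.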